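Which bonds have to be made and broken in `CC[C:2](/[CH:3]=[N:5]/C(OC)OC)=[N+:1]=[N-:8]>>CC[c:2]1[cH:3][n:5](C(OC)OC)[n:8][n:1]1`? The step drawn here, read from left to right, is a ring closure of an alpha-diazoimine to a 1,2,3-triazole. N5-N8 is the one new bond, and no bond is broken outright: every other change lies in the order of bonds between atoms already joined. The reactant is an open chain. Its diazo carbon C2 carries the ethyl group and the diazo unit, in which N1 bears a formal positive charge and the terminal atom N8 a formal negative charge. A single bond joins C2 to the imine carbon C3, which bears one hydrogen. C3 is doubly bonded to the imine nitrogen N5, and N5 carries the dimethoxymethyl group. N8 and N5 stand at the two ends of the chain N8, N1, C2, C3, N5, so the new bond closes a five-membered ring. The product is the neutral triazole, with no formal charges left on N1 or N8. In its Kekulé drawing, C3-C2 rises to a double bond, and N5-C3 and C2-N1 each drop to a single bond. N5 has become a ring nitrogen with three single bonds, one each to C3, to N8 and to the dimethoxymethyl carbon. In this class one molecule becomes another; the geometries, the harmonic frequencies and the energies all come from one level, B3LYP-D3(BJ)/def2-SVP in the gas phase; both reaction energies are taken between the reactant and the product, each at its lowest located minimum, the reactant side's energy being taken off the product side's; for the free energies every species is an ideal gas at 1 atm and 298.15 K; the entropy term is minus the temperature times the change of entropy, product side less reactant side, a plus sign for entropy lost. This step's reaction energy: -20.3 kcal/mol in electronic energy, -17.8 kcal/mol in free energy; the correction is +2.5 kcal/mol. The number of molecules stays the same, so translation and nearly all rotation carry over: the entropy term alone comes to +1.3 kcal/mol; zero-point energy and thermal enthalpy make up the other +1.2 kcal/mol of the correction. Taking every class together, over 17,607 computed steps in which one molecule becomes another, none larger than 26 non-hydrogen atoms, the corrections have their median at +0.1 kcal/mol; -1.6 kcal/mol to +3.1 kcal/mol holds four in five; for a step whose class is not counted, that gives the rule by the count of molecules: the electronic reaction energy as it stands, margin 3.0 kcal/mol. In this one class 92 steps are counted: median correction +3.1 kcal/mol, four fifths of them between +2.3 kcal/mol and +3.7 kcal/mol; this step's own correction lies inside that range. On a further step of the class the estimate of the reaction energy in free energy is its electronic reaction energy plus 3.1 kcal/mol, with a margin of 0.8 kcal/mol (that range's widest reach from the median: at least four in five of the counted corrections are inside that margin); it is the correction's spread that the margin measures: how accurate the reaction energy is at this level is another matter. Here the rule by the count of molecules leaves -20.3 kcal/mol as it stands, and the calculation gives -17.8 kcal/mol: a gap of 2.5 kcal/mol, inside that rule's margin of 3.0 kcal/mol. By the class's median, -20.3 kcal/mol plus 3.1 kcal/mol, the estimate for this step is -17.2 kcal/mol: a gap of 0.6 kcal/mol to the computed -17.8 kcal/mol, inside the class's margin of 0.8 kcal/mol; here the class's rule comes nearer.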